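The reacting atoms in `Fc1c(F)c(F)c(N2C[C:9](=[O+:5][O-:6])C2)c(F)c1F` are C9, O5 and O6: C9 is double-bonded to O5, which bears a formal positive charge, and O5 is singly bonded to O6, which bears a formal negative charge. Two methylene carbons flank C9, and neither carries a substituent. The same three atoms, under the same labels, recur in all five members, and the step drawn for this member, `Fc1c(F)c(F)c(N2C[C:9](=[O+:5][O-:6])C2)c(F)c1F>>Fc1c(F)c(F)c(N2C[C:9]3(C2)[O:6][O:5]3)c(F)c1F`, is the step they share: O6 bonds to C9, C9-O6 forms, and C9-O5 drops to a single bond. The four-membered ring of the starting molecule, three carbons and one nitrogen, remains in the product, and a new three-membered ring of one carbon and two oxygens shares that carbon with it.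

What varies is the group on the ring nitrogen, an atom two bonds from C9 along either side of the ring. Three members place a benzene ring on that nitrogen: the pentafluorophenyl member, with fluorine at every remaining ring position, the 4-cyanophenyl member `N#Cc1ccc(N2CC(=[O+][O-])C2)cc1` and the 4-(trifluoromethyl)phenyl member `[O-][O+]=C1CN(c2ccc(C(F)(F)F)cc2)C1`. Two place a carbonyl carbon there: the propanoyl member `CCC(=O)N1CC(=[O+][O-])C1` and the ethoxycarbonyl member `CCOC(=O)N1CC(=[O+][O-])C1`. How high is the barrier in each member, and does it separate these two groups? Which other quantity changes from member to member along with it?

Unless something else is named, barriers are counted from the reactant at its lowest located minimum and given in electronic energy, in the gas phase, at ωB97M-V/def2-TZVP//B3LYP-D3(BJ)/def2-SVP. Among the members with a benzene ring on the nitrogen, the barrier in electronic energy above the reactant at its lowest located minimum at ωB97M-V/def2-TZVP//B3LYP-D3(BJ)/def2-SVP in the gas phase for the pentafluorophenyl member, 15.7 kcal/mol, and that for the 4-cyanophenyl member, 16.0 kcal/mol, are about the same. Pairing one member of each group, the barrier in electronic energy above the reactant at its lowest located minimum at ωB97M-V/def2-TZVP//B3LYP-D3(BJ)/def2-SVP in the gas phase for the ethoxycarbonyl member, 16.2 kcal/mol, and that for the 4-(trifluoromethyl)phenyl member, 16.0 kcal/mol, are about the same. For the remaining member, the calculation gives a 17.2 kcal/mol barrier in electronic energy above the reactant at its lowest located minimum at ωB97M-V/def2-TZVP//B3LYP-D3(BJ)/def2-SVP in the gas phase for the propanoyl member. The series as a whole covers a range of 1.5 kcal/mol between the lowest and the highest value of the barrier in electronic energy above the reactant at its lowest located minimum at ωB97M-V/def2-TZVP//B3LYP-D3(BJ)/def2-SVP in the gas phase in the series.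

Does the reaction energy change along with the barrier? In rising order of the reaction energy in electronic energy between the reactant and the product, each at its lowest located minimum at ωB97M-V/def2-TZVP//B3LYP-D3(BJ)/def2-SVP in the gas phase: the 4-cyanophenyl member, -29.2 kcal/mol, and the pentafluorophenyl member, -29.1 kcal/mol, and the 4-(trifluoromethyl)phenyl member, -29.0 kcal/mol, and the ethoxycarbonyl member, -28.5 kcal/mol, and the propanoyl member, -28.4 kcal/mol, about the same.

The next matter is the bonding at the saddle of the path. Bond orders are Wiberg bond orders in the IAO basis, at B3LYP-D3(BJ)/def2-SVP. How far, then, has C9-O6 come at the transition state? The transition state is early in all five members. The optimised structures have a C9-O6 distance of 1.97 Å at the transition state of the pentafluorophenyl member and a C9-O6 distance of 1.97 Å at the transition state of the propanoyl member. In terms of bond order, C9-O6 has made 11% of its change in bond order at the transition state of the pentafluorophenyl member, and C9-O6 has made 10% of its change in bond order at the transition state of the 4-cyanophenyl member. Among the members with a carbonyl carbon on the nitrogen, C9-O6 has made 11% of its change in bond order at the transition state of the propanoyl member, and C9-O6 has made 11% of its change in bond order at the transition state of the ethoxycarbonyl member. Finally, C9-O6 has made 11% of its change in bond order at the transition state of the 4-(trifluoromethyl)phenyl member.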